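`CC(C)(C)[N+:8]([BH3-:1])=[C:7](C)C`

Both reactants share one core. B1 carries three hydrogens and is bonded to N8, and N8 is double-bonded to C7, which bears two methyl groups. As drawn, N8 has a positive formal charge and B1 a negative one. The third group on N8 is what differs: a tert-butyl group in `[BH3-][N+](=C(C)C)C(C)(C)C` and a 4-methoxyphenyl group in `[BH3-][N+](=C(C)C)c1ccc(OC)cc1`. For the tert-butyl member the step is drawn as `CC(C)(C)[N+:8]([BH3-:1])=[C:7](C)C>>CC(C)(C)[N:8]([BH2:1])[CH:7](C)C`. H1 moves from B1 to C7: H1-C7 forms and B1-H1 breaks. The 4-methoxyphenyl member is drawn alike. The changed group stands on N8, next to B1 and C7, the two atoms between which H1 moves.

What should such a group do to the step? The forecaster mistakenly reasoned that the 4-methoxyphenyl group would spread the positive charge from nitrogen over its ring; in fact N8 has a full octet, and resonance shares that charge with C7, not with the ring. It expected this supposed spreading to settle the reactant and leave C7 a weaker acceptor of hydride. The forecaster argued that the aryl group would also compete with boron for the nitrogen lone pair. The forecaster thought the tert-butyl group would leave C7 a sharp electrophile. Its size should also squeeze the angle at nitrogen toward the ring that the transition state needs. The forecaster expected the tert-butyl member to have the lower barrier and guessed a size for the gap.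

The level is ωB97M-V/def2-TZVP//B3LYP-D3(BJ)/def2-SVP in the gas phase and the energies are given in electronic energy, unless something else is named; a barrier is counted from the reactant at its lowest located minimum. The blind forecast that the tert-butyl member would have the lower barrier holds: the barrier in electronic energy above the reactant at its lowest located minimum at ωB97M-V/def2-TZVP//B3LYP-D3(BJ)/def2-SVP in the gas phase for the tert-butyl member, 20.3 kcal/mol, is lower than that for the 4-methoxyphenyl member, 26.1 kcal/mol. On the size of the gap, the blind forecast of 3.0 kcal/mol for the gap by which the tert-butyl member would lie below the other, both barriers taken in electronic energy above the reactant at its lowest located minimum at ωB97M-V/def2-TZVP//B3LYP-D3(BJ)/def2-SVP in the gas phase, came out 2.8 kcal/mol too small.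

How large is the effect of the one change, read from one member to the other? The barrier in electronic energy above the reactant at its lowest located minimum at ωB97M-V/def2-TZVP//B3LYP-D3(BJ)/def2-SVP in the gas phase of the 4-methoxyphenyl member lies 5.8 kcal/mol above that of the tert-butyl member.

What do the transition states of the two members look like? Charges are IAO charges and bond orders are Wiberg bond orders in the IAO basis, at B3LYP-D3(BJ)/def2-SVP. The changed group stands next to C7, and the bond to ask about is H1-C7, then B1-H1, then the charges on B1, H1 and C7. The two members are about the same in the share of its change in bond order that H1-C7 has made, the share of its change in bond order that B1-H1 has made, the charge on B1, the charge on H1 and the charge on C7, all at the transition state. As for the place of the saddle point on the path, the transition state is early in both members.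

Where does the step end? The tert-butyl member arrives at `[BH2:1][N:8]([CH:7](C)C)C(C)(C)C` and the 4-methoxyphenyl member at `[BH2:1][N:8](c1ccc(OC)cc1)[CH:7](C)C`, each with the former H1 on C7 and two hydrogens left on B1. The reaction energy in electronic energy between the separate, relaxed molecules of the two sides at ωB97M-V/def2-TZVP//B3LYP-D3(BJ)/def2-SVP in the gas phase for the 4-methoxyphenyl member, -24.3 kcal/mol, is higher than that for the tert-butyl member, -30.2 kcal/mol.

The question left is how far the gap hangs on the level. The barrier in electronic energy above the reactant at its lowest located minimum at B3LYP-D3(BJ)/def2-SVP in the gas phase for the tert-butyl member, 21.2 kcal/mol, is lower than that for the 4-methoxyphenyl member, 26.4 kcal/mol.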